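The bonds that have to be made in `C[N-:3][N+:8]#[C:7]C1CC1.c1csc([CH:6]=[O:9])c1>>C[N:3]1[N:8]=[C:7](C2CC2)[O:9][C@@H:6]1c1cccs1` are C7-O9 and N3-C6, and the drawing shows none that has to be lost outright. O9-C6 drops to a single bond, and C7-N8 drops to a double bond. N3 and N8 stay joined, with a single line on both sides of the arrow. In the reactant at the far left, N3 carries the methyl group and the negative formal charge, N8 carries the positive formal charge, and C7 carries the cyclopropyl group. In the reactant to the right of the plus sign, C6 is the carbonyl carbon, attached to the thiophene ring and doubly bonded to O9. Both reactants end up whole in the product, and no atom is drawn as leaving.

The product carries a five-membered ring. Going round it, one meets N3, N8, C7, O9 and C6. There C6 holds O9, N3, its hydrogen and the thiophene ring, while C7 holds O9, N8 and the cyclopropyl group. The thiophene ring, the cyclopropyl group and the methyl group are drawn unchanged on both sides. As drawn, from left to right, this step is a 1,3-dipolar cycloaddition of a nitrile imine to a carbonyl group.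

The drawing leaves the energies and the progress of these bonds open, and those are for the calculation to settle. For what comes next, energies are given in electronic energy at B3LYP-D3(BJ)/def2-SVP in the gas phase and a barrier is counted from the complex of the two partners, unless something else is named, and bond orders are Wiberg bond orders in the IAO basis. The atoms to look at along the path are C7 with O9 and N3 with C6, the pairs of the two new bonds. For those pairs, the point at 2% of the stretch of the path in which the bonds change has an electronic energy at B3LYP-D3(BJ)/def2-SVP in the gas phase of 3.0 kcal/mol above the complex of the two partners, with 2.63 Å for C7-O9 (bond order 0.04), 2.49 Å for N3-C6 (0.11).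

Where does the transition state lie? The transition state lies at 44% of the stretch of the path in which the bonds change. And how high does it stand? The climb to it comes out as an 8.3 kcal/mol barrier above the complex of the two partners, in electronic energy at B3LYP-D3(BJ)/def2-SVP in the gas phase, and a 7.5 kcal/mol barrier above the complex of the two partners, in electronic energy at ωB97M-V/def2-TZVP//B3LYP-D3(BJ)/def2-SVP in the gas phase stands beside it. How far have the two forming bonds, C7-O9 and N3-C6, come at that saddle point? At the transition state the two forming bonds stand, on average, at 28% of their change in bond order; under 40% counts as early and over 60% as late, so it is early; the per cent of the stretch measures something else, the place on the way. The path runs in one stage.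

The new ring closes through C7-O9 and N3-C6, and these are the bonds to look at once more. Along them, the point at 77% of the stretch of the path in which the bonds change has an electronic energy at B3LYP-D3(BJ)/def2-SVP in the gas phase of 10.0 kcal/mol below the complex of the two partners, with 1.71 Å for C7-O9 (bond order 0.71), 1.76 Å for N3-C6 (0.75). At 77% of that stretch the path is not yet at its end: the energy there lies 31.7 kcal/mol above the minimum at the product end of the path. The calculation gives a -41.7 kcal/mol reaction energy between the minima at the two ends of the path, in electronic energy at B3LYP-D3(BJ)/def2-SVP in the gas phase. For steps much like this one the more reliable ωB97M-V/def2-TZVP puts the reaction energy about 10 kcal/mol lower than B3LYP-D3(BJ)/def2-SVP does, which would make it about -52 kcal/mol for this step.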